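In `[CH2:6]=[N+:7]=[N-:5].O=[N+]([O-])c1ccc([C:8](c2ccccc2)=[S:1])cc1>>O=[N+]([O-])c1ccc([C@@:8]2(c3ccccc3)[N:5]=[N:7][CH2:6][S:1]2)cc1`, C8 bears a phenyl ring and a second benzene ring that carries a nitro group para to C8, and its remaining partner is S1; C6 bears two hydrogens, and its remaining partner is N7. As drawn, from left to right, this step is a 1,3-dipolar cycloaddition of a diazo compound to a thiocarbonyl group. The other way round in which these two partners could join is not computed here, so this calculation says nothing on which way round is preferred.

The left side holds two molecules. The first, `[CH2:6]=[N+:7]=[N-:5]`, is diazomethane, a chain of C6, N7 and N5 in which N7 has a formal positive charge, N5 has a formal negative charge, and a double bond stands on each side of N7. The second, `O=[N+]([O-])c1ccc([C:8](=[S:1])c2ccccc2)cc1`, is a diaryl thioketone, with C8 doubly bonded to S1. The right side holds one molecule, `O=[N+]([O-])c1ccc([C@@:8]2(c3ccccc3)[N:5]=[N:7][CH2:6][S:1]2)cc1`, which contains every atom of both partners. Its ring has five atoms, in the sequence C8, N5, N7, C6, S1. C6-S1 forms as a new bond, joining the carbon end of the diazo unit to sulfur. N5-C8 forms as a new bond, joining the terminal nitrogen to the thiocarbonyl carbon. C6-N7 drops to a single bond, and S1-C8 drops to a single bond. In the product, N5 and N7 carry no formal charge and are joined by a double bond. C8 now has four different substituents, and the product is drawn with one configuration at that centre.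

The energies are electronic, in the gas phase; one set of geometries, optimised at B3LYP-D3(BJ)/def2-SVP, serves both levels; reaction energies are differences between the separate, relaxed molecules of the two sides. From M06-2X/def2-TZVP to ωB97M-V/def2-TZVP this step's reaction energy goes from -27.1 kcal/mol to -31.2 kcal/mol, a shift of -4.1 kcal/mol. Over 71 counted steps of this class, shifts run from -4.0 kcal/mol to -2.6 kcal/mol in eight cases of ten, with a median of -3.3 kcal/mol; not among those counted, this step lies under that span. For a further step in this class, the estimate of the reaction energy at ωB97M-V/def2-TZVP is the value at M06-2X/def2-TZVP less 3.3 kcal/mol, give or take 0.7 kcal/mol, that span's farthest reach from its median; the margin tells how well the one level can stand in for the other in this class, not how accurate either is. This step by the rule: -27.1 kcal/mol less 3.3 kcal/mol comes to -30.4 kcal/mol; the calculation at ωB97M-V/def2-TZVP has -31.2 kcal/mol; the difference, 0.8 kcal/mol, is outside the margin.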